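Start with the drawing, `CC(=O)/[CH:4]=[N+:3](\C)[CH2-:5].C[C:2](C)=[CH2:1]>>CC(=O)[C@H:4]1[N:3](C)[CH2:5][CH2:1][C:2]1(C)C`: C4 carries an acetyl group and one hydrogen, N3 carries a methyl group and the formal positive charge, and C5 is a methylene end with the formal negative charge. On the alkene, C2 carries two methyl groups and C1 is a methylene end. Two bonds form, C4-C2 and C5-C1, and C2-C1 and C4-N3 each drop to a single bond. The product is a five-membered ring with the nitrogen in it.

As drawn, from left to right, this step is a 1,3-dipolar cycloaddition of an azomethine ylide to an alkene.

From the structures one would expect the acetyl group on C4 to pull electron density out of the dipole and leave it less reactive than a bare one. The two methyl groups on C2 should make the alkene a moderately electron-rich partner. The forecaster reasoned that building a quaternary centre at C2 would push the barrier above that of an unsubstituted alkene. The forecaster expected a strongly exothermic step because two pi bonds would become two sigma bonds and the ylide would lose its charge separation. Lost conjugation of the acetyl group should temper that slightly.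

Now the numbers, and note the convention: unless something else is named, barriers are counted from the separated molecules and given in electronic energy, in the gas phase, at ωB97M-V/def2-TZVP//B3LYP-D3(BJ)/def2-SVP. The calculation gives a 6.6 kcal/mol barrier at ωB97M-V/def2-TZVP//B3LYP-D3(BJ)/def2-SVP in the gas phase, in electronic energy, above the separated molecules. On that height, the blind forecast of 13.0 kcal/mol for the barrier in electronic energy above the separated molecules at ωB97M-V/def2-TZVP//B3LYP-D3(BJ)/def2-SVP in the gas phase came out 6.4 kcal/mol too high.

Then the ladder of energy kinds. Zero-point energy is the vibrational energy a molecule keeps even at absolute zero, which the bare electronic energy leaves out. The first rung is an 8.0 kcal/mol barrier at ωB97M-V/def2-TZVP//B3LYP-D3(BJ)/def2-SVP in the gas phase, in electronic energy with zero-point energy, above the separated molecules. The next rung carries a 7.5 kcal/mol barrier at ωB97M-V/def2-TZVP//B3LYP-D3(BJ)/def2-SVP in the gas phase, in enthalpy, above the separated molecules. Then comes a 20.3 kcal/mol barrier at ωB97M-V/def2-TZVP//B3LYP-D3(BJ)/def2-SVP in the gas phase, in free energy (harmonic, 1 atm), above the separated molecules. Changing the low modes leaves a 20.7 kcal/mol barrier at ωB97M-V/def2-TZVP//B3LYP-D3(BJ)/def2-SVP in the gas phase, in free energy (low modes after Grimme, 1 atm), above the separated molecules. Changing the standard state gives an 18.4 kcal/mol barrier at ωB97M-V/def2-TZVP//B3LYP-D3(BJ)/def2-SVP in the gas phase, in free energy (harmonic, 1 M), above the separated molecules. With both changes the value is an 18.9 kcal/mol barrier at ωB97M-V/def2-TZVP//B3LYP-D3(BJ)/def2-SVP in the gas phase, in free energy (low modes after Grimme, 1 M), above the separated molecules.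

Turning to the level of theory, keeping the structures of the saddle point and of the minima on both sides as B3LYP-D3(BJ)/def2-SVP gave them, the barrier in electronic energy above the separated molecules in the gas phase is 2.2 kcal/mol at B3LYP-D3(BJ)/def2-SVP, 5.9 kcal/mol at B3LYP-D3(BJ)/def2-TZVP, 6.7 kcal/mol at M06-2X/def2-TZVP, 5.4 kcal/mol at ωB97X-D/6-311+G(d,p) and 6.6 kcal/mol at ωB97M-V/def2-TZVP. Shift by shift, with B3LYP-D3(BJ)/def2-SVP as the reference, B3LYP-D3(BJ)/def2-TZVP//B3LYP-D3(BJ)/def2-SVP gives a barrier, counted from the separated molecules, that is 3.7 kcal/mol higher, in electronic energy in the gas phase. Next, with B3LYP-D3(BJ)/def2-SVP as the reference, M06-2X/def2-TZVP//B3LYP-D3(BJ)/def2-SVP gives a barrier, counted from the separated molecules, that is 4.5 kcal/mol higher, in electronic energy in the gas phase. And for the remaining one, with B3LYP-D3(BJ)/def2-SVP as the reference, ωB97X-D/6-311+G(d,p)//B3LYP-D3(BJ)/def2-SVP gives a barrier, counted from the separated molecules, that is 3.2 kcal/mol higher, in electronic energy in the gas phase.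

Solvent comes last: going from the gas phase to a conductor-like polarizable continuum model of acetonitrile at B3LYP-D3(BJ)/def2-SVP, in electronic energy, raises the barrier, counted from the separated molecules, by 1.9 kcal/mol. In the same way, going from the gas phase to the SMD (solvation model based on density) continuum model of acetonitrile at B3LYP-D3(BJ)/def2-SVP, in electronic energy, raises the barrier, counted from the separated molecules, by 1.8 kcal/mol. For toluene, going from the gas phase to the SMD (solvation model based on density) continuum model of toluene at B3LYP-D3(BJ)/def2-SVP, in electronic energy, raises the barrier, counted from the separated molecules, by 1.4 kcal/mol.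

Where does the step lead? The step ends on a -44.5 kcal/mol reaction energy at ωB97M-V/def2-TZVP//B3LYP-D3(BJ)/def2-SVP in the gas phase, in electronic energy, between the minima at the two ends of the path. It also shows a -35.5 kcal/mol reaction energy at B3LYP-D3(BJ)/def2-SVP in the gas phase, in electronic energy, between the minima at the two ends of the path. Its separate molecules give a -58.4 kcal/mol reaction energy at ωB97M-V/def2-TZVP//B3LYP-D3(BJ)/def2-SVP in the gas phase, in electronic energy, between the separate, relaxed molecules of the two sides. The blind forecast of -46.0 kcal/mol for the reaction energy in electronic energy between the separate, relaxed molecules of the two sides at ωB97M-V/def2-TZVP//B3LYP-D3(BJ)/def2-SVP in the gas phase came out 12.4 kcal/mol too high.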